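`C[C:5]1=[CH:6][S:2][C@@H:3]1Cl`

How much does the barrier to opening a sulfur ring depend on the one group that sits on C3?

The chloro member is drawn as `C[C:5]1=[CH:6][S:2][C@@H:3]1Cl>>C/[C:5]([CH:6]=[S:2])=[CH:3]\Cl`. The isopropoxy member is drawn as `CC(C)O[C@@H:3]1[C:5](C)=[CH:6][S:2]1>>CC(C)O/[CH:3]=[C:5](\C)[CH:6]=[S:2]`. Both reactants are four-membered rings of one sulfur atom and three carbon atoms, and each ring carries a methyl group on one carbon of its double bond. S2-C3 breaks and the ring opens to a chain. In the drawn products S2-C6 rises to a double bond, C5-C3 rises to a double bond and C6-C5 drops to a single bond. The two members differ at C3 alone, where a chlorine atom stands in one and an isopropoxy group, joined through its oxygen, stands in the other. C3 is itself an atom that loses a bond: the change sits on a reacting atom, not next to one.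

Three questions are open. How high is the barrier in each member? What does the transition state look like at S2-C3 and at the two atoms that bond joins? And where does each step end?

For the energies, here the level is ωB97M-V/def2-TZVP//B3LYP-D3(BJ)/def2-SVP in the gas phase, energies are told in electronic energy and a barrier is measured from the reactant at its lowest located minimum, save where something else is named. In the calculation, going from the isopropoxy member to the chloro member raises the barrier in electronic energy above the reactant at its lowest located minimum at ωB97M-V/def2-TZVP//B3LYP-D3(BJ)/def2-SVP in the gas phase by 10.7 kcal/mol, from 14.4 kcal/mol to 25.1 kcal/mol. Beside that pair stands a second one: the barrier in electronic energy above the reactant at its lowest located minimum at B3LYP-D3(BJ)/def2-SVP in the gas phase for the chloro member, 18.2 kcal/mol, is higher than that for the isopropoxy member, 8.8 kcal/mol.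

The group stands on C3. The bond to ask about is S2-C3, and the question is how long it is at each saddle point. The optimised structure of the chloro member has S2-C3 measuring 2.44 Å at the transition state of the chloro member, and that of the isopropoxy member has S2-C3 measuring 2.47 Å at the transition state of the isopropoxy member. From here on the atoms come into view: charges are IAO charges and bond orders are Wiberg bond orders in the IAO basis, at B3LYP-D3(BJ)/def2-SVP. Set against the two ends of the path, the transition state is central in both members. As for where each step ends, the reaction energy in electronic energy between the reactant and the product, each at its lowest located minimum at ωB97M-V/def2-TZVP//B3LYP-D3(BJ)/def2-SVP in the gas phase for the isopropoxy member, -9.6 kcal/mol, is lower than that for the chloro member, -5.0 kcal/mol.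

The charges at the two atoms of the breaking bond remain. For C3, the atom with the varied group, the charge on C3 at the transition state of the isopropoxy member, 0.16 e, is more positive than that at the transition state of the chloro member, -0.09 e. For S2, the other end of the breaking bond, the charge on S2 at the transition state of the isopropoxy member, -0.19 e, is more negative than that at the transition state of the chloro member, -0.05 e.

Does the charge on S2 at the transition state go along with the barrier here?

In this pair the lower barrier in electronic energy above the reactant at its lowest located minimum at ωB97M-V/def2-TZVP//B3LYP-D3(BJ)/def2-SVP in the gas phase goes with the more negative charge on S2 at the transition state.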